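Which groups sit on or next to the reacting atoms can be read straight from the reaction as drawn: `COc1cccc(/[CH:8]=[S+:7]/[O-:3])c1.C[C:4]#[C:2]Br>>COc1cccc([C@H:8]2[S:7][O:3][C:2](Br)=[C:4]2C)c1`. As drawn, from left to right, this step is a 1,3-dipolar cycloaddition of a sulfine (a thiocarbonyl oxide) to an alkyne.

In the sulfine, C8 bears one hydrogen and an aryl ring, and that ring carries a methoxy group meta to the ring carbon joined to C8. C8 is doubly bonded to S7, and S7 is singly bonded to O3, the terminal atom of this three-atom unit. As drawn, S7 has a formal positive charge and O3 a formal negative charge. The unit therefore presents carbon at one end and oxygen at the other. The partner is an alkyne with no hydrogen on either alkyne carbon: C4 bears a methyl group, C2 bears a bromine atom, and the two are joined by a triple bond.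

The labels pair the ends of the two molecules: the carbon end of the sulfine meets the methyl-bearing alkyne carbon, and the oxygen end meets the bromine-bearing one. Two bonds form in this step, C8-C4 and O3-C2. C8-S7 drops to a single bond. C4-C2, a triple bond in the alkyne, is a double bond in the product. At the saddle point the reacting atoms form a ring of five atoms.

The product holds a new five-membered ring in which sulfur and oxygen are neighbours. S7 and O3 carry no formal charge there. C8 now bears hydrogen, the aryl ring, S7 and C4, and it is a stereocentre drawn in one configuration. O3 is bonded to S7 and C2, and the ring double bond joins the bromine-bearing C2 to the methyl-bearing C4.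

In this class two molecules meet at the saddle point; level, geometries and harmonic frequencies: B3LYP-D3(BJ)/def2-SVP, gas phase; both barriers count from the separated molecules. The energy that vibrations keep at absolute zero, the zero-point energy, differs between starting point and saddle point: that difference is added. The barrier goes from 11.4 kcal/mol in electronic energy to 12.4 kcal/mol with zero-point energy: by +1.0 kcal/mol. 615 reactions of the class are counted: their median correction is +1.0 kcal/mol, and four of five run from +0.7 kcal/mol to +1.3 kcal/mol. What to try on a further reaction of the class: add 1.0 kcal/mol, allow a margin of 0.3 kcal/mol; at least four cases in five stayed inside that. For this reaction the sum is 12.4 kcal/mol, the computed barrier 12.4 kcal/mol: a gap of 0.0 kcal/mol, inside the margin.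

How often such an estimate holds was counted on some computed cases of the class; for further cases it may hold less often.

Oxidised sulfur needs a larger basis than def2-SVP. B3LYP-D3(BJ)/def2-SVP puts this step's electronic barrier too low: on the same geometries ωB97M-V/def2-TZVP gives 20.8 kcal/mol.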